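`Fc1ccc([N:6]=[N+:5]=[N-:4])cc1.C[C:1](C(=O)C(F)(F)F)=[CH2:8]`

In the azide, N6 carries a phenyl ring with a fluorine atom para to it, N5 is the central nitrogen with the formal positive charge, and N4 is the terminal nitrogen with the formal negative charge. In the alkene, C1 bears a methyl group and a trifluoroacetyl group, while C8 is a methylene end with two hydrogens. The step as drawn is `Fc1ccc([N:6]=[N+:5]=[N-:4])cc1.C[C:1](C(=O)C(F)(F)F)=[CH2:8]>>C[C@@:1]1(C(=O)C(F)(F)F)[N:6](c2ccc(F)cc2)[N:5]=[N:4][CH2:8]1`. The step drawn here, read from left to right, is a 1,3-dipolar cycloaddition of an azide to an alkene. The aryl-bearing nitrogen N6 ends up on the substituted carbon C1, and the terminal nitrogen N4 ends up on the methylene carbon C8. Two bonds form, N6-C1 and N4-C8. C1-C8 drops to a single bond, and N6-N5 drops to a single bond. N5 stays bonded to both N6 and N4, and C1 stays bonded to C8. In the drawn product a double bond joins N5 and N4, and the ring holds five atoms: C1, N6, N5, N4 and C8. C1 now carries four different groups: the methyl group, the trifluoroacetyl group, N6 and C8. Two matters stay open from the drawing alone: the position of the transition state on the path, and the order in which the two new bonds change.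

To follow the path, two conventions are needed. Here bond orders are Wiberg bond orders in the IAO basis. Unless something else is named, barriers are counted from the complex of the two partners and given in electronic energy, in the gas phase, at B3LYP-D3(BJ)/def2-SVP. The atoms to watch are N6 and C1, with N4 and C8 beside them: once 4% of the stretch of the path in which the bonds change lies behind, the electronic energy at B3LYP-D3(BJ)/def2-SVP in the gas phase has come to 8.1 kcal/mol above the complex of the two partners; N6-C1 measures 2.59 Å (bond order 0.04), N4-C8 measures 2.47 Å (0.08). Where does the transition state lie? The transition state comes at 42% of the stretch of the path in which the bonds change. How high does it stand? The calculation arrives at a 17.9 kcal/mol barrier in electronic energy above the complex of the two partners at B3LYP-D3(BJ)/def2-SVP in the gas phase. Beside it stands a 22.8 kcal/mol barrier in electronic energy above the complex of the two partners at ωB97M-V/def2-TZVP//B3LYP-D3(BJ)/def2-SVP in the gas phase. Which of the two new bonds has come further at that saddle point? At the transition state, N6-C1 is less advanced than N4-C8. The two forming bonds have made 37% of their change in bond order at the transition state, on average: by that measure (under 40% early, over 60% late) it is early; where it lies on the way, in per cent of the stretch, is another measure. Do N6-C1 and N4-C8 change at the same time, or one behind the other? Along the path N4-C8 changes before N6-C1. In numbers, N4-C8 reaches half of its change at 43% of the stretch of the path in which the bonds change, and N6-C1 reaches half of its change at 66% of that stretch. The path has a single stage. Back at N4-C8 and N6-C1, once 51% of the stretch of the path in which the bonds change lies behind, the electronic energy at B3LYP-D3(BJ)/def2-SVP in the gas phase has come to 16.5 kcal/mol above the complex of the two partners; N6-C1 measures 2.20 Å (bond order 0.33), N4-C8 measures 1.81 Å (0.64). At 51% of that stretch the path is not yet at its end: the energy there lies 30.6 kcal/mol above the minimum at the product end of the path. The calculation gives a -14.1 kcal/mol reaction energy in electronic energy between the minima at the two ends of the path at B3LYP-D3(BJ)/def2-SVP in the gas phase.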